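Take this step and read the groups at its reacting atoms straight off the drawing: `C[Se@@:4](=[O:5])[CH2:3][CH2:6]c1ccc(C#N)cc1>>C[Se:4][OH:5].N#Cc1ccc([CH:6]=[CH2:3])cc1`. The step drawn here, read from left to right, is a selenoxide syn elimination. What stands on the left? You have one molecule, `C[Se@@:4](=[O:5])[CH2:3][CH2:6]c1ccc(C#N)cc1`. Its selenium, Se4, carries a methyl group and the oxygen O5, drawn with a double bond, and it is joined to the methylene carbon C3. Next to C3 stands C6, a second methylene carbon, which holds H6 and carries a benzene ring with a cyano group in the para position. Notice that the selenium bears a stereo mark in this drawing.

What stands on the right? You have two molecules. One is `C[Se:4][OH:5]`, where O5 is drawn with a single bond to Se4 and bears the former H6, and the selenium has no stereo mark. The other is the alkene `[CH2:3]=[CH:6]c1ccc(C#N)cc1`, with the cyano-bearing ring on C6 and a methylene end at C3.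

Which bond is new? H6-O5 forms. Which bonds are gone? H6-C6 breaks, and C3-Se4 breaks. And between the two carbons? C6-C3 rises to a double bond.

In this class one molecule becomes two; for both reaction energies the reactant side's energy is taken off the product side's: a difference between the separate, relaxed molecules of the two sides; geometries, harmonic frequencies and energies are all computed at B3LYP-D3(BJ)/def2-SVP in the gas phase. This step's reaction energy is 2.6 kcal/mol in electronic energy and 0.3 kcal/mol with zero-point energy: a correction of -2.3 kcal/mol. The correction is a change in zero-point energy, the energy that every vibration keeps even at absolute zero: where one molecule splits, some of its vibrations turn into translation and rotation of the two parts, which takes from the product side's zero-point energy. Over 8,144 computed steps of every class in which one molecule becomes two (up to 24 non-hydrogen atoms), the corrections have their median at -3.8 kcal/mol; -5.0 kcal/mol to -2.4 kcal/mol holds four in five; for a step whose class is not counted, that gives: electronic reaction energy less 3.8 kcal/mol, margin 1.4 kcal/mol. The 106 steps counted for this class have their median correction at -2.3 kcal/mol, and four in five of the corrections lie between -2.7 kcal/mol and -1.9 kcal/mol; this step's own correction lies inside that range. For a further step of the class: take 2.3 kcal/mol off its electronic reaction energy to obtain the one with zero-point energy; margin 0.4 kcal/mol, that range's farthest reach from its median; it is the correction's spread that the margin measures: how accurate the reaction energy is at this level is another matter. On this step the coarser rule gives -1.2 kcal/mol against 0.3 kcal/mol computed: 1.5 kcal/mol apart, outside the coarser rule's margin of 1.4 kcal/mol. The class's rule on this step: 2.6 kcal/mol less 2.3 kcal/mol gives 0.3 kcal/mol, which is the computed value to the tenth; on this step the class's rule is the closer of the two.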